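`C[C:8]([CH:7]=[CH2:4])=[CH2:9].Brc1ccc(C[CH:6]=[O:2])cc1`

Six atoms make up the ring of the reacting atoms at the saddle point, and its shape is exo: C4, C7, C8 and C9 come from the diene, C6 and O2 from the carbonyl group of the aldehyde. Drawn with its labels, the step is `C[C:8]([CH:7]=[CH2:4])=[CH2:9].Brc1ccc(C[CH:6]=[O:2])cc1>>C[C:8]1=[CH:7][CH2:4][O:2][C@H:6](Cc2ccc(Br)cc2)[CH2:9]1`.

As drawn, from left to right, this step is a hetero-Diels-Alder reaction of a diene with a heterodienophile.

Which bonds change? Reading the two sides of the drawing, C9-C6 forms and C4-O2 forms. C6-O2 drops to a single bond. C9-C8 and C7-C4 each drop to a single bond, and C8-C7 rises to a double bond. The methyl group stays on C8, and the bromophenylmethyl group stays on C6. The product `C[C:8]1=[CH:7][CH2:4][O:2][C@H:6](Cc2ccc(Br)cc2)[CH2:9]1` carries a six-membered ring with one oxygen atom in it, and C9 stands between C8 and C6 in that ring.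

How high is the saddle point, and how far does that number differ from one level to the next? The level is B3LYP-D3(BJ)/def2-SVP in the gas phase, the energies are given in electronic energy and a barrier is counted from the separated molecules, unless something else is named. The saddle point and the minima on both sides were optimised at B3LYP-D3(BJ)/def2-SVP. The other two levels, B3LYP/6-31G(d) and PBE0-D3(BJ)/def2-TZVP, are single points on those geometries.

What does leaving the geometry's own level do to the barrier? For the first of the two single points, going from B3LYP-D3(BJ)/def2-SVP to B3LYP/6-31G(d)//B3LYP-D3(BJ)/def2-SVP, in electronic energy in the gas phase, raises the barrier, counted from the separated molecules, by 8.0 kcal/mol. For the second, going from B3LYP-D3(BJ)/def2-SVP to PBE0-D3(BJ)/def2-TZVP//B3LYP-D3(BJ)/def2-SVP, in electronic energy in the gas phase, moves the barrier, counted from the separated molecules, by 0.9 kcal/mol: the two values count as about the same.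

What, then, are the barriers themselves? With the saddle point and the minima on both sides kept as optimised at B3LYP-D3(BJ)/def2-SVP, the barrier in electronic energy above the separated molecules in the gas phase comes to 17.6 kcal/mol at B3LYP-D3(BJ)/def2-SVP, 25.6 kcal/mol at B3LYP/6-31G(d) and 18.5 kcal/mol at PBE0-D3(BJ)/def2-TZVP.

There remains the energy of the product against the two reactants. The calculation starts from a reaction energy of -29.6 kcal/mol in electronic energy between the separate, relaxed molecules of the two sides at B3LYP-D3(BJ)/def2-SVP in the gas phase. Next comes a reaction energy of -23.0 kcal/mol in electronic energy between the separate, relaxed molecules of the two sides at B3LYP/6-31G(d)//B3LYP-D3(BJ)/def2-SVP in the gas phase. The third value is a reaction energy of -32.7 kcal/mol in electronic energy between the separate, relaxed molecules of the two sides at PBE0-D3(BJ)/def2-TZVP//B3LYP-D3(BJ)/def2-SVP in the gas phase.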